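In the reaction `N[C:4](O)=[O:5].C=[N:3][CH:6](C)C>>C=[N:3][C:4](N)(O)[O:5][CH:6](C)C`, N3-C4 forms, C6-O5 forms, C6-N3 breaks and C4-O5 drops to a single bond. A class here gathers steps in which the same bonds change; in this step a carbon-nitrogen bond forms, a carbon-oxygen bond forms, a carbon-nitrogen bond breaks and a carbon-oxygen double bond becomes a single bond; its fellow members are steps that start from two molecules, from a public data set, recomputed here. Membership goes by the changing bonds and by which of them share an atom, not by what else the molecules bear; the largest member has 10 non-hydrogen atoms. One reactant is carbamic acid, `N[C:4](=[O:5])O`. Its central carbon, C4, has three neighbours: an amino group and a hydroxyl group, each on a single bond, and the carbonyl oxygen O5 on a double bond. The other reactant is an imine, `C=[N:3][CH:6](C)C`. Its nitrogen, N3, carries a methylene end on a double bond and C6 on a single bond. C6 is the secondary carbon of an isopropyl group, bearing two methyl groups and one hydrogen. Each molecule contributes a bonded pair of reacting atoms: C4 and O5 from the acid, N3 and C6 from the imine. At the saddle point these four atoms, N3, C4, O5 and C6, form a ring of four atoms. The product is a single molecule, `C=[N:3][C:4](N)(O)[O:5][CH:6](C)C`, with the isopropyl group now on oxygen. Its C4 has four neighbours, all on single bonds: N3, the amino nitrogen, the hydroxyl oxygen and O5. O5 now links C4 to C6, and N3 bears C4 beside its methylene end. All species are drawn neutral, with no formal charge on any atom. Measured from the separated molecules, the two barriers share one level, B3LYP-D3(BJ)/def2-SVP, which also gave geometries and harmonic frequencies; each gas counts as ideal, 1 atm, 298.15 K; in this class two molecules meet at the saddle point. Zero-point energy, thermal enthalpy and entropy all change on the way up; the first two changes, and minus the temperature times the third, make the electronic barrier a free energy of activation. This step has an electronic barrier of 74.9 kcal/mol; in free energy it stands at 87.9 kcal/mol: a correction of +13.0 kcal/mol. Taken alone the entropy term amounts to +13.9 kcal/mol; joining two freely moving molecules into one unit at the saddle point trades translation and rotation for vibration. +14.0 kcal/mol is the median correction over 120 of the class's steps, and +11.8 kcal/mol to +15.4 kcal/mol holds four in five of them; the step told here lies inside that range. To estimate a further step of this class, add 14.0 kcal/mol to its electronic barrier and expect to be within 2.2 kcal/mol, as for at least four in five counted steps. Tried on this step: 74.9 kcal/mol and 14.0 kcal/mol add up to 88.9 kcal/mol; the calculation gives 87.9 kcal/mol: 1.0 kcal/mol off, inside the margin.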